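We start with what holds on both sides of the step: every bond stays in place, and one drawing serves as start and end. On the board we have an oxazole carrying a chlorophenyl ring, a dichlorophenyl ring and an amide that leads out to a piperidine: `o1[c:1](-[c:3]2[cH:4]cc(Cl)cc2)[c:10]([n:8]c1C(NN1CCCCC1)=O)-[c:5]1[c:2](cc(c[cH:9]1)Cl)[Cl:7]`. We put the moving part on C5-C10, the bond from the dichlorophenyl ring to the oxazole. No bond forms or breaks: this is a rotation about the bond that joins two aromatic rings, through the plane. Of the four atoms beside the axis, C2 bears a chlorine, C9 bears a hydrogen, C1 bears an aryl ring and N8 is bare. The neural network potential OrbMol v2 yielded energies and coordinates.

The forecaster took the dichlorophenyl ring as the mover and noted that it carried a single ortho chlorine, on C2, while C9 held only H9, with the para chlorine too remote to count for much. It reasoned that conjugation with the oxazole pulled the ring toward flatness, while the ortho chlorine and the neighbouring chlorophenyl ring on C1 pushed against that, and the outward splay of substituents on the oxazole relieved only some of the crowding, which pointed to a moderate to large twist. In the flat form it placed the chlorine beside N8, where the absence of a hydrogen kept the steric cost modest, though the chlorine's lone pairs repelled the nitrogen lone pair. H9 meanwhile pushed toward C1 and its aryl ring, and the forecaster let that ring turn further out of plane and the exocyclic angles open to absorb much of the strain. It judged this the easier of the flat passages, with the chlorine kept off the aryl side. Regained conjugation repaid part of the cost, the distant amide and piperidine played no real part, and the forecast came down on a low to moderate barrier.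

We now set the calculation against that forecast. The measure is gas-phase electronic energy, from the starting form. The turn crosses a 7.2 kcal/mol barrier. The path began from one starting conformer. On the barrier the forecaster said 4.5 kcal/mol, which is 2.7 kcal/mol too low. The end minus the start comes to 0.0 kcal/mol, and the two count as level. The potential imitates ωB97M-V in def2-TZVPD. We then walk the ring through the turn atom by atom. Going through the plane brings C2 past N8 and C9 past C1. Where C2 passes N8, the nearest approach is Cl7···N8 at 2.92 Å, and where C9 passes C1, H9···C3 closes to 2.36 Å at the top of the barrier. At the top of the barrier the dihedral angle C2-C5-C10-C1 comes to 179°. The angle between the two ring planes goes from about 70° in the starting form to 1° at the top of the barrier and to about 75° in the final form. For the twist at the start the forecast stood at 50°, about 20° too narrow. C5-C10 moves from 1.47 Å in the starting form to 1.48 Å at the top of the barrier and to 1.47 Å in the final form. C1-C3 turns as well on the way, and we draw an arrow on the chlorophenyl ring it carries. The passage with C2 facing C1 was not computed.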